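`C[C:7]#[N+:1][CH-:9][C:3](Cl)=[CH2:4]>>C[C:7]1=[N:1][CH:9]=[C:3](Cl)[CH2:4]1`

`C[C:7]#[N+:1][CH-:9][C:3](F)=[CH2:4]>>C[C:7]1=[N:1][CH:9]=[C:3](F)[CH2:4]1`

As drawn, from left to right, either reaction is a 1,5-electrocyclisation of a C-vinyl nitrile ylide.

The two structures differ at one position: the chloro member carries a chlorine atom on C3 where the fluoro member carries a fluorine atom. Each reactant is an open chain: a methyl group stands on C7, C7 is triply bonded to N1, N1 is joined to C9, and C9 is joined to C3, which is double-bonded to the methylene end C4. N1 bears the positive formal charge and C9 the negative one. In both reactions, the new bond C7-C4 forms and closes the chain into a ring; no bond breaks as drawn. C9-C3 rises to a double bond, C3-C4 drops to a single bond, and C7-N1 is drawn double in the product. The changed group sits on C3, the atom next to C4, and on neither atom of the new bond. Each product is a neutral five-membered ring of C7, N1, C9, C3 and C4, with the methyl group on C7 and the chlorine or fluorine atom on C3.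

Gaps of 1.0 kcal/mol or less are left uncalled; every barrier below is an electronic energy in the gas phase; the zero of both barriers is the reactant at its lowest located minimum; the energies at both levels rest on the geometries optimised at B3LYP-D3(BJ)/def2-SVP. The barriers at B3LYP/def2-SVP are 15.4 kcal/mol for the chloro member and 16.9 kcal/mol for the fluoro member, a gap of 1.5 kcal/mol with the chloro member as the lower. At B3LYP-D3(BJ)/def2-SVP the barrier is 14.2 kcal/mol for the chloro member and 15.2 kcal/mol for the fluoro member: the two lie 1.0 kcal/mol apart, too close to call. With the change of level the chloro member's barrier moves by -1.2 kcal/mol and the fluoro member's by -1.7 kcal/mol; taken as the fluoro member's barrier less the chloro member's, the gap is +1.5 kcal/mol at B3LYP/def2-SVP and +1.0 kcal/mol at B3LYP-D3(BJ)/def2-SVP, a move of 0.5 kcal/mol. With 112 pairs of 98 reactions of this class counted, barriers move by 1.1 kcal/mol in the median, gaps by 0.4 kcal/mol, each taken without its sign; in eight of ten pairs the gap moves by 0.8 kcal/mol at most; 61 of the pairs have a gap that is called at B3LYP/def2-SVP: at B3LYP-D3(BJ)/def2-SVP the order is kept in 47 of these, turned round in none and too close to call in 14; the count takes in this pair too. Where a further pair of the class comes in, take the gap at B3LYP/def2-SVP as the estimate of the gap at B3LYP-D3(BJ)/def2-SVP, usually to within 0.8 kcal/mol; against a gap's 0.4 kcal/mol, a barrier's own median move is 1.1 kcal/mol: twice as much or more; none of these numbers says how accurate either level is. With 0.5 kcal/mol, the move of this pair's gap lies within the allowance of 0.8 kcal/mol; the chloro member has the lower barrier at B3LYP/def2-SVP; at B3LYP-D3(BJ)/def2-SVP the two are too close to call.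

How often such an estimate holds was counted on some computed cases of the class; for further cases it may hold less often.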